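Two bonds have to be made in `[CH:7]#[N+:6][CH2-:4].CC(C)N(C)[C:1]#[N:9]>>CC(C)N(C)[C:1]1=[N:9][CH2:4][N:6]=[CH:7]1`, C7-C1 and C4-N9, and none has to be broken. In `[CH:7]#[N+:6][CH2-:4]`, N6 stands between C7 and C4, with a formal plus charge on N6 and a formal minus charge on C4. In `CC(C)N(C)[C:1]#[N:9]`, C1 and N9 are joined by a triple bond, and in `CC(C)N(C)[C:1]1=[N:9][CH2:4][N:6]=[CH:7]1` they are joined by a double bond; N6-C7 likewise goes from a triple to a double bond. C7 is joined to C1 and C4 to N9, so a five-membered ring closes, with N6 as its remaining atom. The amino nitrogen on C1, which carries a methyl and an isopropyl group, takes no part in the change of bonds as drawn. As drawn, from left to right, this step is a 1,3-dipolar cycloaddition of a nitrile ylide to a nitrile.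

The saddle point and the minima on both sides were optimised at B3LYP-D3(BJ)/def2-SVP, and each other level named below is a single point on those geometries. How high is the barrier of this step? How far does that number differ from one level of theory to another, and what does the reaction energy come to at each?

For the numbers that answer these questions, unless something else is named, an energy here is an electronic energy at B3LYP-D3(BJ)/def2-SVP in the gas phase, and a barrier is counted from the separated molecules. With the functional kept and the basis set exchanged, going from B3LYP-D3(BJ)/def2-SVP to B3LYP-D3(BJ)/6-31G(d)//B3LYP-D3(BJ)/def2-SVP, in electronic energy in the gas phase, lowers the barrier, counted from the separated molecules, by 1.5 kcal/mol. Two further levels replace functional and basis set at once. On one of them, going from B3LYP-D3(BJ)/def2-SVP to M06-2X/6-31G(d)//B3LYP-D3(BJ)/def2-SVP, in electronic energy in the gas phase, moves the barrier, counted from the separated molecules, by 0.5 kcal/mol, which counts as about the same. On the other, going from B3LYP-D3(BJ)/def2-SVP to PBE0-D3(BJ)/def2-TZVP//B3LYP-D3(BJ)/def2-SVP, in electronic energy in the gas phase, moves the barrier, counted from the separated molecules, by 0.7 kcal/mol, which counts as about the same. The remaining two levels share one functional and differ in basis set. For the first of this pair, going from B3LYP-D3(BJ)/def2-SVP to ωB97X-D/6-311+G(d,p)//B3LYP-D3(BJ)/def2-SVP, in electronic energy in the gas phase, raises the barrier, counted from the separated molecules, by 3.4 kcal/mol. For the second, which keeps the basis set of the geometry's own level, going from B3LYP-D3(BJ)/def2-SVP to ωB97X-D/def2-SVP//B3LYP-D3(BJ)/def2-SVP, in electronic energy in the gas phase, raises the barrier, counted from the separated molecules, by 2.5 kcal/mol.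

Those are differences, and the heights themselves remain to be stated. With the saddle point and the minima on both sides kept as optimised at B3LYP-D3(BJ)/def2-SVP, the barrier in electronic energy above the separated molecules in the gas phase comes to 6.7 kcal/mol at B3LYP-D3(BJ)/def2-SVP, 5.2 kcal/mol at B3LYP-D3(BJ)/6-31G(d), 7.2 kcal/mol at M06-2X/6-31G(d), 7.4 kcal/mol at PBE0-D3(BJ)/def2-TZVP, 10.1 kcal/mol at ωB97X-D/6-311+G(d,p) and 9.2 kcal/mol at ωB97X-D/def2-SVP.

Now the other end of the step, where the same six levels are taken in the same order. The series opens with a -68.3 kcal/mol reaction energy in electronic energy between the separate, relaxed molecules of the two sides at B3LYP-D3(BJ)/def2-SVP in the gas phase. The exchanged basis set brings a -70.2 kcal/mol reaction energy in electronic energy between the separate, relaxed molecules of the two sides at B3LYP-D3(BJ)/6-31G(d)//B3LYP-D3(BJ)/def2-SVP in the gas phase. Next stands a -73.8 kcal/mol reaction energy in electronic energy between the separate, relaxed molecules of the two sides at M06-2X/6-31G(d)//B3LYP-D3(BJ)/def2-SVP in the gas phase. After it comes a -74.4 kcal/mol reaction energy in electronic energy between the separate, relaxed molecules of the two sides at PBE0-D3(BJ)/def2-TZVP//B3LYP-D3(BJ)/def2-SVP in the gas phase. The pair that share a functional close the series with a -71.4 kcal/mol reaction energy in electronic energy between the separate, relaxed molecules of the two sides at ωB97X-D/6-311+G(d,p)//B3LYP-D3(BJ)/def2-SVP in the gas phase and a -75.6 kcal/mol reaction energy in electronic energy between the separate, relaxed molecules of the two sides at ωB97X-D/def2-SVP//B3LYP-D3(BJ)/def2-SVP in the gas phase.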